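Look at the reaction as drawn: `C[O:4][CH:5](C)[C:9](N)(O)[CH2:3]N>>C[O:4][C:9](N)(O)[CH:5](C)[CH2:3]N`. A class here gathers steps in which the same bonds change; in this step a carbon-carbon bond forms, a carbon-oxygen bond forms, a carbon-carbon bond breaks and a carbon-oxygen bond breaks; its fellow members are steps that start from one molecule, from two public data sets, recomputed here. Membership goes by the changing bonds and by which of them share an atom, not by what else the molecule bears; the largest member has 10 non-hydrogen atoms.

You have two bonds to make and two to break: C5-C3 forms, C9-O4 forms, C9-C3 breaks and C5-O4 breaks. What are you starting from? The reactant is an open chain with no ring and no formal charge. C5 bears one hydrogen, a methyl group and the methoxy oxygen O4, and its fourth neighbour is C9. What about C9? It bears no hydrogen at all: its four neighbours are an amino group, a hydroxyl group, C5 and the methylene carbon C3. C3 has two hydrogens and an amino group of its own, and its only carbon neighbour is C9. O4 stands between C5 and its methyl group.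

And what is new in the product, which is again an open chain? C9 now bears the methoxy oxygen O4 beside its amino and hydroxyl groups, and its one carbon neighbour is C5. C5 now bears the methylene carbon C3 in place of O4, beside its hydrogen and its methyl group. Which atoms take part at the saddle point? There, the reacting atoms C3, O4, C5 and C9 form a ring of four atoms.

The two barriers told here count from the minimum at the reactant end of the path; in this class one molecule passes through the saddle point; all at B3LYP-D3(BJ)/def2-SVP, geometries and harmonic frequencies too, as an ideal gas at 298.15 K and 1 atm. To reach a free energy of activation the electronic barrier is corrected for zero-point energy, for thermal enthalpy and, through minus the temperature times its change, for entropy. This step has an electronic barrier of 76.5 kcal/mol; in free energy it stands at 70.2 kcal/mol: a correction of -6.3 kcal/mol. By itself the entropy term is -1.8 kcal/mol: on one molecule's way to the saddle point, translation and nearly all rotation stay as they were. In the 92 steps counted for this class the median correction is -4.9 kcal/mol, four in five from -6.5 kcal/mol to -2.4 kcal/mol; this step's correction lies inside that range. On a further step of the class take 4.9 kcal/mol off the electronic barrier and keep a margin of 2.5 kcal/mol: that held in at least four of five counted steps. Here: 76.5 kcal/mol less 4.9 kcal/mol leaves 71.6 kcal/mol, against 70.2 kcal/mol computed: 1.4 kcal/mol apart, inside the margin. On the same geometries the more reliable ωB97M-V/def2-TZVP gives this step an electronic barrier of 86.3 kcal/mol.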